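We begin with what the forecaster could see: the structures, the bonds that change, the level and the medium. It could see no number from the calculation. So we put the same thing on the board that it had, the step as drawn: `COC[N:6]=[N+:7]=[N-:1].CO[C:9](C)=[CH2:5]>>COC[N:6]1[N:7]=[N:1][CH2:5][C@:9]1(C)OC`. The step drawn here, read from left to right, is a 1,3-dipolar cycloaddition of an azide to an alkene. Partner A is `COC[N:6]=[N+:7]=[N-:1]`, which bears N1, N6 and N7, and partner B is `[CH2:5]=[C:9](C)OC`, which bears C5 and C9.

Let us read the drawing slowly. N6 carries the methoxymethyl group, N7 stands in the middle of the azide with a formal positive charge, and N1 is the terminal nitrogen with a formal negative charge. On the alkene, C9 bears a methyl and a methoxy group, while C5 is the methylene end. Two bonds form, N6-C9 and N1-C5, and they close a ring of five atoms: N6, N7, N1, C5 and C9. On the product side N6-N7 has dropped to a single bond, C9-C5 has dropped to a single bond, N7 and N1 share a double bond, and the formal charges are gone.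

Now the reasoning from those structures. The forecaster reasoned that the methoxy group would polarize the alkene and that C5 would be the nucleophilic end. It expected N1 to be the electrophilic site of the azide and N6 the nucleophilic one. It reasoned that N1-C5 should be the bond that runs ahead at the saddle point and that N6-C9 should lag. It argued that positive charge at C9 would find support from the neighbouring oxygen, so that this bond could form late. The forecaster assumed that the azide would have to bend and the alkene to pyramidalize, and that the methoxy group should help only modestly. The forecaster inferred a value for the barrier above the complex of the two partners from these costs. It guessed a length for each forming bond, with N6-C9 the stretched one. The forecaster judged that the transition state would be central.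

Now we turn to the calculation and start at the saddle point itself. The optimised structure has a single imaginary frequency of 361i cm-1, and the path runs in one stage. How wide is the gap at C9? The structure has N6-C9 at 2.30 Å at the transition state. The forecast of 2.50 Å for N6-C9 is 0.20 Å longer than the calculated value. And at the methylene end? Here we read N1-C5 at 2.02 Å. The forecast of 2.05 Å for N1-C5 is 0.03 Å longer than the calculated value and counts as a hit.

Lengths alone give us no yardstick for progress, so we bring one in. By bond order is meant the Wiberg bond order in the IAO basis, by charge the IAO charge, at B3LYP-D3(BJ)/def2-SVP. The two new bonds stand at an N1-C5 bond order of 0.45 at the transition state and an N6-C9 bond order of 0.23. N1-C5 has covered 45% of the way to its product bond order, and N6-C9 has covered 24% of the way to its product bond order. The two forming bonds have made 35% of their change in bond order on average. The blind forecast that the transition state would be central does not hold: the transition state is early.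

What about the bonds that were there from the start? Inside partner A we find an N6-N7 bond order of 1.40 at the transition state and an N7-N1 bond order of 2.01. Inside partner B the calculation has a C9-C5 bond order of 1.42. The motion over the saddle point has its own say on the two new bonds: N1-C5 makes up 71% of the stretching of the two forming bonds in the imaginary mode, and N6-C9 makes up 29% of the stretching of the two forming bonds in the imaginary mode.

Which pair of frontier orbitals stands closer? The gap from the HOMO of partner B to the LUMO of partner A at B3LYP-D3(BJ)/def2-SVP, 5.3 eV, is smaller than the gap from the HOMO of partner A to the LUMO of partner B at B3LYP-D3(BJ)/def2-SVP, 8.3 eV. Across the forming ring, partner B has given up 0.21 e of charge at the transition state, and partner A has taken up 0.21 e of charge at the transition state.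

Now the energies. The setting, unless another is named: free energy (harmonic, 1 M), ωB97M-V/def2-TZVP//B3LYP-D3(BJ)/def2-SVP, the gas phase, with a barrier measured from the complex of the two partners. What does it cost to bring each partner into its saddle-point shape? The electronic distortion energy of partner A at B3LYP-D3(BJ)/def2-SVP in the gas phase, 26.0 kcal/mol, is larger than that of partner B, 9.4 kcal/mol. Against that stands an electronic interaction energy of -21.7 kcal/mol between the two distorted partners at the transition state at B3LYP-D3(BJ)/def2-SVP in the gas phase. At the end of the path comes a -18.3 kcal/mol reaction energy at ωB97M-V/def2-TZVP//B3LYP-D3(BJ)/def2-SVP in the gas phase, in free energy (harmonic, 1 M), between the minima at the two ends of the path.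

That leaves the height of the pass, and we take it in two readings. The one reading is a barrier of 13.8 kcal/mol at B3LYP-D3(BJ)/def2-SVP in the gas phase, in electronic energy, above the separated molecules. The other reading is a barrier of 28.3 kcal/mol at ωB97M-V/def2-TZVP//B3LYP-D3(BJ)/def2-SVP in the gas phase, in free energy (harmonic, 1 M), above the complex of the two partners. The blind forecast of 27.0 kcal/mol for the barrier in free energy (harmonic, 1 M) above the complex of the two partners at ωB97M-V/def2-TZVP//B3LYP-D3(BJ)/def2-SVP in the gas phase lies 1.3 kcal/mol under the calculated value and counts as a hit.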